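`C[C:3]1(N)[C:4](N)=[C:2](N)[CH:8]1C`

Student: How high is the barrier for opening this four-membered ring, and what does the transition state look like?

Tutor: Let me begin with what a forecaster thought who saw only the drawn structures. The forecaster pictured a thermal ring opening in which the two saturated ring carbons would twist as the bond between them gives way. The forecaster reasoned that the amino group on the breaking carbon C3 should act as a strong donor and should stabilise the transition state. It reasoned that the two further amino groups should enrich the emerging diene and should make the open chain more stable than the ring. The forecaster concluded that the barrier should lie well under that of an unsubstituted ring of this kind and that the step should be strongly downhill. For a strongly downhill cleavage with a donor on the breaking carbon the forecaster expected an early transition state, with the breaking bond expected to be only somewhat stretched from its single-bond length.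

Now the structures themselves. The reactant is `C[C:3]1(N)[C:4](N)=[C:2](N)[CH:8]1C`, a ring of four carbon atoms: C3, C4, C2 and C8. C3 bears a methyl group and an amino group, C4 and C2 bear one amino group each, and C8 bears a methyl group and a hydrogen. The product is `C/[C:3](N)=[C:4](N)\[C:2](N)=[CH:8]/C`, an open chain with the same substituents on the same carbons. Set the two drawings side by side. C3-C8 breaks. C4-C3 rises to a double bond, C4-C2 drops to a single bond, and C2-C8 rises to a double bond. No new bond forms, and the four reacting atoms make up a ring of four at the transition state.

What does the saddle point look like? For the geometry, the calculation gives C3-C8 at 2.22 Å at the transition state. A word on conventions for what comes next: charges are IAO charges and bond orders are Wiberg bond orders in the IAO basis, at B3LYP-D3(BJ)/def2-SVP on the data set's geometries. The calculation finds a bond order of 0.45 for C3-C8 at the transition state. On its share of the change: C3-C8 has made 55% of its change in bond order. For the other three ring bonds the calculation gives a bond order of 1.16 for C4-C3, a bond order of 1.47 for C4-C2 and a bond order of 1.24 for C2-C8. On the two carbons of the breaking bond the calculation places 0.15 e on C3 and -0.23 e on C8.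

Then the energies, with their convention: barriers are counted from the reactant as the data set optimised it on its own; unless something else is named they are given in electronic energy, in the gas phase, at B3LYP-D3/TZVP. The energies are the RGD1 data set's own, at B3LYP-D3/TZVP; the set assigned the saddle point to this reaction with a trained classifier and reports no path followed from it at a DFT level; bond orders and charges are ours, at B3LYP-D3(BJ)/def2-SVP on the data set's geometries. The data set lists this step in the opposite direction: the side told here as the reactant is the one that it lists as the product, and the barrier told here is counted from the data set's own energies of the saddle point and of that side. For the ring opening the calculation gives a barrier in electronic energy at B3LYP-D3/TZVP in the gas phase (above the reactant as the data set optimised it on its own) that comes to 22.4 kcal/mol. Between ring and open chain it gives a reaction energy in electronic energy at B3LYP-D3/TZVP in the gas phase (between the molecules of the two sides, each as the data set optimised it on its own) that comes to -14.6 kcal/mol. For closing the ring again it gives a reverse barrier of 37.0 kcal/mol in electronic energy at B3LYP-D3/TZVP in the gas phase (above the product as the data set optimised it on its own).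

That leaves the comparison, item by item. On the barrier: the blind forecast of 24.0 kcal/mol for the barrier in electronic energy at B3LYP-D3/TZVP in the gas phase (above the reactant as the data set optimised it on its own) lies 1.6 kcal/mol over the calculated value and counts as a hit. On the breaking bond: the blind forecast of 2.10 Å for C3-C8 at the transition state is 0.12 Å shorter than the calculated value and counts as a hit. On the position of the transition state: the blind forecast that the transition state would be early does not hold: this is a central transition state.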